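The bonds to make and to change can be read from the labelled reaction: `C[c:9]1[cH:7][cH:1]c(=O)o[cH:4]1.O=[N+]([O-])c1ccc([C:2]#[CH:8])cc1>>C[C:9]1=[CH:7][C@H:1]2C(=O)O[C@@H:4]1[C:2](c1ccc([N+](=O)[O-])cc1)=[CH:8]2`. As drawn, from left to right, this step is a Diels-Alder reaction of a 2-pyrone with an alkyne. C1-C8 forms and C4-C2 forms, and these are the two new carbon-carbon single bonds of the step. No bond breaks outright; the remaining four changes are changes of bond order between atoms that stay joined. In the pyrone, `C[c:9]1[cH:7][cH:1]c(=O)o[cH:4]1`, the six-membered ring runs from C4 through C9, C7 and C1 to the carbonyl carbon and the ring oxygen, which is bonded back to C4. C1 carries a hydrogen and is bonded to the carbonyl carbon. C4 carries a hydrogen and is bonded to the ring oxygen. C9 bears the methyl group and C7 a hydrogen. As drawn, the ring has its carbon-carbon double bonds at C1-C7 and C9-C4. C1-C7 drops to a single bond, C9-C4 drops to a single bond, and C7-C9 rises to a double bond. The alkyne, `[CH:8]#[C:2]c1ccc([N+](=O)[O-])cc1`, has a terminal carbon, C8, with its hydrogen, and an inner carbon, C2, bonded to a benzene ring that bears a nitro group at the position opposite C2. C8-C2 is the triple bond, and it drops to a double bond. In the product, `C[C:9]1=[CH:7][C@@H:1]2[CH:8]=[C:2](c3ccc([N+](=O)[O-])cc3)[C@H:4]1OC2=O`, C1 and C4 are linked by three bridges of two atoms each: the carbonyl carbon with the ring oxygen, C7 with C9, and C8 with C2. C1 now bears C8, and C4 now bears C2, the carbon with the nitrophenyl group. On geometries from B3LYP-D3(BJ)/def2-SVP throughout: electronic energies in the gas phase, with barriers from the separated molecules. +4.9 kcal/mol: by so much this step's barrier moves from B3LYP-D3(BJ)/def2-SVP, 17.7 kcal/mol, to ωB97M-V/def2-TZVP, 22.6 kcal/mol. Of its class 77 steps are computed alike: for them that move has a median of +4.7 kcal/mol, and eight of ten lie between +4.0 kcal/mol and +8.1 kcal/mol: this step lies inside that span. Add the class's median to a barrier at B3LYP-D3(BJ)/def2-SVP: in eight of ten or more of these steps the sum lay within 3.4 kcal/mol of the barrier at ωB97M-V/def2-TZVP; on a next step of the class allow for as much. This step's own sum, 22.4 kcal/mol, misses its barrier at ωB97M-V/def2-TZVP by 0.2 kcal/mol: within the allowance; without the median added the miss is 4.9 kcal/mol; this step is itself among the 77 steps counted.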